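Here is the step on the board, with every reacting atom labelled: `CC(=O)Nc1c[c:3]([O:4][CH2:2][CH:5]=[CH2:11])[cH:9][cH:6][cH:1]1>>CC(=O)NC1=C[C:3](=[O:4])[C@H:9]([CH2:11][CH:5]=[CH2:2])[CH:6]=[CH:1]1`. On the left we have a benzene ring. C3 carries O4, O4 carries the methylene C2, C2 is joined to C5, and C5 is doubly bonded to the terminal methylene C11. Next to C3 stands C9, a ring carbon with one hydrogen, and beyond it come C6 and C1, each with one hydrogen as well. The acetamido group sits on the ring carbon next to C1, and a single ring carbon with its hydrogen separates that position from C3.

The step drawn here, read from left to right, is a Claisen-type [3,3]-sigmatropic rearrangement of an allyl vinyl or allyl aryl ether, sulfide or amine.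

On the right, C3 carries O4 as a carbonyl oxygen, and C9 holds a hydrogen and the allyl chain, attached through C11, with C2 as the new terminal methylene. The acetamido group stays on its ring carbon. Comparing the two sides, we see that C9-C11 forms and O4-C2 breaks. C3-O4 rises to a double bond, and C2-C5 rises to a double bond too. C5-C11 drops to a single bond. C6-C1 rises to a double bond, and C9-C3 and C9-C6 each drop to a single bond.

Now to the path in the calculation. For what comes, here the level is B3LYP-D3(BJ)/def2-SVP in the gas phase, energies are told in electronic energy and a barrier is measured from the minimum at the reactant end of the path, save where something else is named. Bond orders are Wiberg bond orders in the IAO basis and charges are IAO charges. We put our finger on C9 and C11, and on O4 and C2. 4% of the way along the stretch of the path in which the bonds change, the electronic energy at B3LYP-D3(BJ)/def2-SVP in the gas phase lies 16.4 kcal/mol above the minimum at the reactant end of the path; C9-C11 measures 2.68 Å (bond order 0.03), O4-C2 measures 1.54 Å (0.85).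

Where does the transition state lie? The transition state lies at 53% of the stretch of the path in which the bonds change. At the transition state the two forming and breaking bonds stand, on average, at 54% of their change in bond order; under 40% counts as early and over 60% as late, so it is central; the per cent of the stretch measures something else, the place on the way. The saddle point has a boat shape: six of the eight labelled atoms form a ring, and a bond that changes lies outside it.

How high is that transition state? The calculation gives a barrier that comes to 36.5 kcal/mol above the minimum at the reactant end of the path, in electronic energy at B3LYP-D3(BJ)/def2-SVP in the gas phase. Beside it stands a barrier that comes to 43.6 kcal/mol above the minimum at the reactant end of the path, in electronic energy at ωB97M-V/def2-TZVP//B3LYP-D3(BJ)/def2-SVP in the gas phase.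

Do C9-C11 and O4-C2 change together or one after the other? Along the path O4-C2 changes before C9-C11. O4-C2 is half changed at 37% of the stretch of the path in which the bonds change, and C9-C11 is half changed at 63% of that stretch. Along the path the bonds change in one stage.

We look once again at C9-C11 and O4-C2. 76% of the way along the stretch of the path in which the bonds change, the electronic energy at B3LYP-D3(BJ)/def2-SVP in the gas phase lies 32.0 kcal/mol above the minimum at the reactant end of the path; C9-C11 measures 1.99 Å (bond order 0.64), O4-C2 measures 2.38 Å (0.09). The point at 76% of that stretch is not the path's end: its energy stands 23.3 kcal/mol above the minimum at the product end of the path. Across the whole step we have a reaction energy that comes to 8.7 kcal/mol between the minima at the two ends of the path, in electronic energy at B3LYP-D3(BJ)/def2-SVP in the gas phase.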